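Start with what the drawing shows. The reaction as drawn is `C[c:3]1c(=O)o[cH:8][cH:6][cH:7]1.CO[C:9]#[C:2]C>>CO[C:9]1=[C:2](C)[C@@H:8]2OC(=O)[C@@:3]1(C)[CH:7]=[CH:6]2`. One partner is the ring `C[c:3]1[cH:7][cH:6][cH:8]oc1=O`, the other the alkyne `C[C:2]#[C:9]OC`. The ring has six members, with one oxygen and a carbonyl group in it. C3 carries the methyl group and stands beside the carbonyl carbon. C8 carries a hydrogen and stands beside the ring oxygen. On the alkyne, C9 carries the methoxy group and C2 carries a methyl group. Two bonds form, C3-C9 and C8-C2, and the old ring ends up bridged in the product `CO[C:9]1=[C:2](C)[C@H:8]2[CH:6]=[CH:7][C@:3]1(C)C(=O)O2`. There C7-C6 is drawn double, and C9-C2, triple in the alkyne, is drawn double as well.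

The second member starts from `O=c1o[cH:8][cH:6][cH:7][c:3]1C(F)(F)F`, with a trifluoromethyl group in place of the methyl group on C3. The alkyne stays the same. The change sits directly on a carbon that gains a bond.

The forecaster reasoned that the ring would be the electron-poor partner and that the methoxy alkyne would bring the electrons. The forecaster argued that a methyl group on C3 would work against this pairing. A trifluoromethyl group on C3 should make the ring a stronger acceptor and, the forecaster thought, C3 a better target for C9, though this last point is probably mistaken, since the methoxy group makes C2, not C9, the alkyne's nucleophilic carbon. The forecaster concluded that the trifluoromethyl member would have the lower barrier, and it reasoned that the gap would be the usual one for swapping a donor for a strong acceptor.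

Barriers are counted from the separated molecules; unless something else is named they are given in electronic energy, in the gas phase, at ωB97M-V/def2-TZVP//B3LYP-D3(BJ)/def2-SVP. On the direction of the effect, the blind forecast that the trifluoromethyl member would have the lower barrier holds: the barrier in electronic energy above the separated molecules at ωB97M-V/def2-TZVP//B3LYP-D3(BJ)/def2-SVP in the gas phase for the methyl member, 23.2 kcal/mol, is higher than that for the trifluoromethyl member, 21.3 kcal/mol. The blind forecast of 4.0 kcal/mol for the gap by which the trifluoromethyl member would lie below the other, both barriers taken in electronic energy above the separated molecules at ωB97M-V/def2-TZVP//B3LYP-D3(BJ)/def2-SVP in the gas phase, came out 2.1 kcal/mol too large. With the one group swapped on C3, the barrier in electronic energy above the separated molecules at ωB97M-V/def2-TZVP//B3LYP-D3(BJ)/def2-SVP in the gas phase of the methyl member lies 1.9 kcal/mol above that of the trifluoromethyl member.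

Now to the transition states themselves. The bond orders are of Wiberg's kind, in the IAO basis, at B3LYP-D3(BJ)/def2-SVP. Along the path, the transition state is early in both members. The group that was swapped sits on C3. At that carbon, the share of its change in bond order that C3-C9 has made at the transition state of the trifluoromethyl member, 14%, is smaller than that at the transition state of the methyl member, 21%. The other new bond, C8-C2, closes at the ring carbon beside the oxygen. At that end, the share of its change in bond order that C8-C2 has made at the transition state of the methyl member, 45%, is smaller than that at the transition state of the trifluoromethyl member, 52%. At the transition state of the methyl member, C8-C2 is further along than C3-C9, and C8-C2 is further along than C3-C9 at the transition state of the trifluoromethyl member. Over both new bonds, the mean share of their change in bond order that the two forming bonds have made at the transition state of the trifluoromethyl member, 33%, and that at the transition state of the methyl member, 33%, are about the same.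

How evenly do the two bonds change? Here the synchronicity at the transition state of the methyl member, 0.64, is larger than that at the transition state of the trifluoromethyl member, 0.42. At the end of the step, the reaction energy in electronic energy between the separate, relaxed molecules of the two sides at ωB97M-V/def2-TZVP//B3LYP-D3(BJ)/def2-SVP in the gas phase for the trifluoromethyl member, -44.8 kcal/mol, is lower than that for the methyl member, -43.7 kcal/mol. For the barriers once more, the barrier in electronic energy above the separated molecules at B3LYP-D3(BJ)/def2-SVP in the gas phase for the trifluoromethyl member, 15.3 kcal/mol, is lower than that for the methyl member, 18.0 kcal/mol.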